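In the reactant `N/[CH:7]=[CH:1]\[N:3](N)[CH:6]=O` the nitrogen N3 carries three things: an amino group, the formyl carbon C6, and the alkene carbon C1. C1 is doubly bonded to C7, and C7 bears an amino group of its own. In the product `N[CH:7]([CH:6]=O)/[CH:1]=[N:3]\N` the formyl group stands on C7, which is now a saturated carbon, and C1 is doubly bonded to N3.

Which bonds have to change? N3-C6 breaks and C6-C7 forms. C1-C7 drops to a single bond, and N3-C1 rises to a double bond. The reacting atoms C7, C1, N3 and C6 form a ring of four atoms at the transition state.

What would one expect from the structures alone? The forecaster reasoned that C7 is the nucleophilic end of an enamine (probably a mistake: that end is more likely C1, as the amino group on C7 is a stronger donor than the formylated N3) and that C6 is electrophilic. It reasoned that C7 would therefore reach for C6 while the link from N3 to the formyl carbon was still largely intact. The release of the formyl carbon from N3 was expected only once C6 had become tetrahedral and the oxygen had taken up negative charge. The forecaster pictured a path through one saddle point that would run in two stages. It thought that the saddle point should lie near the middle of the path. On the height, the forecaster argued that the four-membered arrangement and the twisting of the acyl group out of conjugation should cost energy, and that the enamine donation and the hydrazone conjugation should give some of it back.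

Two conventions come before the numbers. For what follows, energies are given in electronic energy at B3LYP-D3(BJ)/def2-SVP in the gas phase, unless something else is named, and a barrier is counted from the minimum at the reactant end of the path. For the bonds, the bond orders are of Wiberg's kind, in the IAO basis and the charges are IAO charges.

Where does the formyl carbon stand, relative to N3 and to C7, at a point near the start of the stretch? In the calculation, at 25% of the stretch of the path in which the bonds change the electronic energy at B3LYP-D3(BJ)/def2-SVP in the gas phase is 34.0 kcal/mol above the minimum at the reactant end of the path, with C6-C7 at 2.65 Å (bond order 0.03), N3-C6 at 1.45 Å (0.95).

The next thing to look at is the same pair of distances at the top of the path. There, at 72% of that stretch the energy is 64.0 kcal/mol, with C6-C7 at 2.15 Å (bond order 0.28), N3-C6 at 2.33 Å (0.22).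

Where does that top lie? The transition state comes at 72% of the stretch of the path in which the bonds change. On the position of the saddle point, the blind forecast that the transition state would be central holds: judged by how far the bond changes have come, the transition state is central.

Does the change run one after the other? N3-C6 reaches half of its change at 42% of the stretch of the path in which the bonds change, and C6-C7 reaches half of its change at 82% of that stretch. As for the sequence, the blind forecast that C6-C7 would change before N3-C6 along the path does not hold: along the path N3-C6 changes before C6-C7.

How many stages does the path have? The forecast that the path would run in two stages does not hold: the path has a single stage.

How high is the climb? The path's own top amounts to a 64.0 kcal/mol barrier in electronic energy above the minimum at the reactant end of the path at B3LYP-D3(BJ)/def2-SVP in the gas phase. On the same geometries the second level yields a 67.0 kcal/mol barrier in electronic energy above the minimum at the reactant end of the path at ωB97M-V/def2-TZVP//B3LYP-D3(BJ)/def2-SVP in the gas phase. Regarding the height, the blind forecast of 31.0 kcal/mol for the barrier in electronic energy above the minimum at the reactant end of the path at B3LYP-D3(BJ)/def2-SVP in the gas phase was 33.0 kcal/mol too low.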